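I start with what the forecaster could see. It had the two drawn structures, the list of bonds that change, the method and the medium. It had no energy, no length, no bond order. I put myself in the same seat and read the structures.

The reactant is `C=[C:3]1NC(C)(N)[CH:1]([NH2:4])[CH2:8]1`. It is a five-membered ring. C3 carries an exocyclic methylene group and is bonded to the ring nitrogen. C8 is a ring methylene group next to C3. C1 sits next to C8 and bears the amino nitrogen N4. The product is `C=[C:3](NC(C)(N)[CH:1]=[CH2:8])[NH2:4]`, an open chain. What has to happen is plain from the drawings. C3-N4 forms. C3-C8 breaks, and that opens the ring. N4-C1 breaks. C1-C8 rises to a double bond. The reacting atoms are N4, C1, C8 and C3, and at the transition state they make a ring of four atoms.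

Now the forecaster's reasoning. The forecaster pictured the amino group crossing from C1 to C3 while the ring bond stretched. It reasoned that a four-centre shift which cuts a sigma bond between carbons, with no driving force worth naming, should cost a great deal. It thought that the nitrogen atoms would take some of that cost away by steadying the separated charge. The forecaster judged the bond exchange to be roughly balanced in energy, so it expected a central transition state. It expected the forming and the breaking bond at nitrogen to be stretched to a like degree. It reasoned that the breaking one would be a little longer because the nitrogen would lean toward C3.

I go to the geometry of the saddle point. For the new bond at nitrogen, the optimised structure has a C3-N4 distance of 1.62 Å at the transition state. The forecast of 2.00 Å for C3-N4 was 0.38 Å too long. Next the old bond at nitrogen. It starts from an N4-C1 distance of 1.46 Å at the reactant end of the path, and at the saddle point I find an N4-C1 distance of 1.51 Å at the transition state. On this second distance, the forecast of 2.10 Å for N4-C1 was 0.59 Å too long. The ring bond is the third one, with a C3-C8 distance of 2.10 Å.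

How far has each bond come? A convention is needed here: bond orders are Wiberg bond orders in the IAO basis and charges are IAO charges, at B3LYP-D3(BJ)/def2-SVP. C3-N4 stands at 65% of its change in bond order at the transition state, and C3-C8 stands at 52% of its change in bond order. N4-C1 stands at 12% of its change in bond order. On average the three forming and breaking bonds stand at 43% of their change in bond order. As to where the saddle point lies, the blind forecast that the transition state would be central holds: this is a central transition state.

The motion across the top is the next question. The structure has a single imaginary frequency of 466i cm-1. Of the stretching of the three forming and breaking bonds in the imaginary mode, C3-C8 makes up 55%, and of the stretching of the three forming and breaking bonds in the imaginary mode, N4-C1 makes up 2%.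

The energy is what remains. The convention is this: barriers are counted from the minimum at the reactant end of the path; unless something else is named they are given in electronic energy, in the gas phase, at M06-2X/def2-TZVP//B3LYP-D3(BJ)/def2-SVP. The calculation gives a 91.5 kcal/mol barrier in electronic energy above the minimum at the reactant end of the path at M06-2X/def2-TZVP//B3LYP-D3(BJ)/def2-SVP in the gas phase. The blind forecast of 48.0 kcal/mol for the barrier in electronic energy above the minimum at the reactant end of the path at M06-2X/def2-TZVP//B3LYP-D3(BJ)/def2-SVP in the gas phase was 43.5 kcal/mol too low.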